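Student: How high is the barrier when this one molecule falls apart into three, and how would a forecast made from the drawings alone compare with the calculation?

Let us begin with what the forecaster could see, and what not. It had the drawn structures, the list of bonds that change, and the method and medium. It had no number of the calculation. The reaction is `[H]/N=[C:5](N)/[C:7](C)=[C:1](/C)[C:2](=O)[NH2:9]>>C[C:1]#[C:7]C.O=[C:2]=[NH:9].[H]/N=[CH:5]\N`. The reactant `[H]/N=[C:5](N)/[C:7](C)=[C:1](/C)[C:2]([NH2:9])=O` carries an amide group on C1 and an amidine group on C7, and C1 and C7 are joined by a double bond. On the product side stand three molecules: `C[C:1]#[C:7]C`, `[NH:9]=[C:2]=O` and `[H]/N=[CH:5]\N`. Comparing the two sides, C5-H9 forms, N9-H9 breaks, C2-C1 breaks and C5-C7 breaks. The six atoms H9, N9, C2, C1, C7 and C5 make up a ring at the transition state.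

Now the reasoning from the drawings. The forecaster reasoned that two strong bonds to carbon would have to break at once. It reasoned that C1 and C7 would have to rehybridise toward a linear arrangement. In the forecaster's view C5 should be a mediocre place for the hydrogen to land, and the neighbouring nitrogen lone pairs and the amide oxygen should give small help. The forecaster judged that the new multiple bonds would not pay for the two lost single bonds, so it expected a transition state that looks like the products. The forecaster therefore pictured C2-C1 as already long there, and it expected C5-H9 to be already fairly short. The forecaster concluded that the barrier should be high, since it thought the joint rupture of two single bonds in the six-membered array should be the main cost.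

Next, the saddle point itself. For geometry, the calculation gives lengths of 1.19 Å for C5-H9 and 1.67 Å for N9-H9 and 1.61 Å for C2-C1 and 2.33 Å for C5-C7 at the transition state. A word on definitions before we go on: bond orders are Wiberg bond orders in the IAO basis and charges are IAO charges, at B3LYP-D3(BJ)/def2-SVP on the data set's geometries. On the carbon skeleton, the calculation gives a C2-C1 bond order of 0.79 at the transition state and a C5-C7 bond order of 0.20. On the hydrogen, the calculation finds a C5-H9 bond order of 0.65 and an N9-H9 bond order of 0.18. On how far each of the skeleton's bonds has come: C2-C1 has made 18% of its change in bond order, and C5-C7 has made 79% of its change in bond order. For the bonds to H9: C5-H9 has made 71% of its change in bond order, and N9-H9 has made 79% of its change in bond order. Setting C2-C1 beside its partner across the ring: at the transition state, C5-C7 is further along than C2-C1. For the four bonds as a group, on average the four forming and breaking bonds stand at 62% of their change in bond order at the transition state.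

Now we need energies, and a convention for them: energies are given in electronic energy at B3LYP-D3/TZVP in the gas phase, unless something else is named, and a barrier is counted from the reactant as the data set optimised it on its own. Bond orders and charges are ours, at B3LYP-D3(BJ)/def2-SVP on the geometries of the RGD1 data set; the energies are that set's own, at B3LYP-D3/TZVP; the set assigned the saddle point to this reaction with a trained classifier, and it reports no path followed from it at a DFT level. For the forward direction the calculation gives a barrier in electronic energy at B3LYP-D3/TZVP in the gas phase (above the reactant as the data set optimised it on its own) that comes to 101.7 kcal/mol. Between the two sides it gives a reaction energy of 50.7 kcal/mol in electronic energy at B3LYP-D3/TZVP in the gas phase (between the molecules of the two sides, each as the data set optimised it on its own). For the way back it gives a reverse barrier in electronic energy at B3LYP-D3/TZVP in the gas phase (above the separate products, each as the data set optimised it on its own) that comes to 51.0 kcal/mol.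

That leaves the comparison you asked for, item by item. On the character of the saddle point: the blind forecast that the transition state would be late holds: this is a late transition state. On the new bond to hydrogen: the blind forecast of 1.35 Å for C5-H9 at the transition state is 0.16 Å longer than the calculated value. On the bond between the amide carbon and C1: the forecast of 2.15 Å for C2-C1 is 0.54 Å longer than the calculated value. On the height of the barrier: the blind forecast of 58.0 kcal/mol for the barrier in electronic energy at B3LYP-D3/TZVP in the gas phase (above the reactant as the data set optimised it on its own) lies 43.7 kcal/mol under the calculated value.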